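Read from left to right, `O=C1CC[N+:8](=[CH2:7])[N-:1]1.CC[C:2](C)=[CH2:6]>>CC[C@:2]1(C)[N:1]2C(=O)CC[N:8]2[CH2:7][CH2:6]1` sets two molecules side by side. The left-hand molecule is a five-membered ring that holds two adjacent nitrogens and a carbonyl group. N1 carries the formal negative charge and stands next to the carbonyl carbon. N8 carries the formal positive charge and holds the methylene carbon C7 by a double bond. In the alkene, C2 bears a methyl and an ethyl group, and C6 is the terminal methylene. Two bonds form, C7-C6 and N1-C2. C7-N8 drops to a single bond, and C6-C2 drops to a single bond.

As drawn, from left to right, this step is a 1,3-dipolar cycloaddition of an azomethine imine to an alkene.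

The forecaster reasoned that the unactivated alkene would offer no strong frontier-orbital match. It expected the quaternary centre forming at C2 to add a cost. Against that, the forecaster judged the azomethine imine a reactive dipole and thought C6 unhindered. For the reaction energy, the forecaster pictured one carbon-carbon pi bond and the delocalized pi system of the dipole giving way to two new sigma bonds. It expected the step to be clearly downhill, tempered by the lost conjugation of the dipole and the new quaternary centre.

The setting, unless another is named: electronic energy, ωB97M-V/def2-TZVP//B3LYP-D3(BJ)/def2-SVP, the gas phase, with a barrier measured from the separated molecules. The calculation finds a barrier of 8.8 kcal/mol at ωB97M-V/def2-TZVP//B3LYP-D3(BJ)/def2-SVP in the gas phase, in electronic energy, above the separated molecules. The blind forecast of 21.0 kcal/mol for the barrier in electronic energy above the separated molecules at ωB97M-V/def2-TZVP//B3LYP-D3(BJ)/def2-SVP in the gas phase came out 12.2 kcal/mol too high.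

Zero-point energy comes next, with a barrier of 10.4 kcal/mol at ωB97M-V/def2-TZVP//B3LYP-D3(BJ)/def2-SVP in the gas phase, in electronic energy with zero-point energy, above the separated molecules. Enthalpy gives a barrier of 9.8 kcal/mol at ωB97M-V/def2-TZVP//B3LYP-D3(BJ)/def2-SVP in the gas phase, in enthalpy, above the separated molecules. The harmonic free energy shows a barrier of 24.0 kcal/mol at ωB97M-V/def2-TZVP//B3LYP-D3(BJ)/def2-SVP in the gas phase, in free energy (harmonic, 1 atm), above the separated molecules. The treatment of low modes after Grimme places each vibration's entropy between that of a harmonic oscillator and that of a free rotor, closer to the rotor the softer the vibration, while zero-point energy and enthalpy stay harmonic. That treatment yields a barrier of 24.2 kcal/mol at ωB97M-V/def2-TZVP//B3LYP-D3(BJ)/def2-SVP in the gas phase, in free energy (low modes after Grimme, 1 atm), above the separated molecules. At the other standard state, the harmonic treatment shows a barrier of 22.1 kcal/mol at ωB97M-V/def2-TZVP//B3LYP-D3(BJ)/def2-SVP in the gas phase, in free energy (harmonic, 1 M), above the separated molecules. The low-mode treatment there stands at a barrier of 22.3 kcal/mol at ωB97M-V/def2-TZVP//B3LYP-D3(BJ)/def2-SVP in the gas phase, in free energy (low modes after Grimme, 1 M), above the separated molecules.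

The complex of the two partners offers a second starting point. From it, the computed climb is a barrier of 16.1 kcal/mol at ωB97M-V/def2-TZVP//B3LYP-D3(BJ)/def2-SVP in the gas phase, in electronic energy, above the complex of the two partners. The harmonic free energy from that zero comes to a barrier of 19.7 kcal/mol at ωB97M-V/def2-TZVP//B3LYP-D3(BJ)/def2-SVP in the gas phase, in free energy (harmonic, 1 atm), above the complex of the two partners. The low-mode free energy from the complex comes to a barrier of 18.4 kcal/mol at ωB97M-V/def2-TZVP//B3LYP-D3(BJ)/def2-SVP in the gas phase, in free energy (low modes after Grimme, 1 atm), above the complex of the two partners. The distance between the two starting points has a figure of its own. Counted from the complex of the two partners the barrier in electronic energy at B3LYP-D3(BJ)/def2-SVP in the gas phase is 9.1 kcal/mol higher than counted from the separated molecules. One caution: in a basis of this size each partner borrows the other's basis functions once the two are close, which lowers the complex and the transition state by a few kcal/mol against the separated molecules (basis-set superposition).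

The path ends in the product `CC[C@@:2]1(C)[CH2:6][CH2:7][N:8]2CCC(=O)[N:1]21`, where C2 is a ring carbon bearing the methyl and ethyl groups. The step shows a -39.2 kcal/mol reaction energy at ωB97M-V/def2-TZVP//B3LYP-D3(BJ)/def2-SVP in the gas phase, in electronic energy, between the minima at the two ends of the path. The path also has a -35.2 kcal/mol reaction energy at B3LYP-D3(BJ)/def2-SVP in the gas phase, in electronic energy, between the minima at the two ends of the path. The calculation gives a -47.0 kcal/mol reaction energy at ωB97M-V/def2-TZVP//B3LYP-D3(BJ)/def2-SVP in the gas phase, in electronic energy, between the separate, relaxed molecules of the two sides. The blind forecast of -33.0 kcal/mol for the reaction energy in electronic energy between the separate, relaxed molecules of the two sides at ωB97M-V/def2-TZVP//B3LYP-D3(BJ)/def2-SVP in the gas phase came out 14.0 kcal/mol too high.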